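At the transition state, are the new carbon-carbon bonds equally long?

Notes to self, the reaction as drawn: `o1c(cc(=O)c(c1)O)COC(=O)/[CH:9]=[CH:6]/c1c(cccc1)OC.[CH:8]1=[CH:5]C[CH:2]=[CH:1]1>>Oc1coc(cc1=O)COC(=O)[C@@H:9]1[C@H:5]2C[C@@H:2]([C@H:6]1c1c(cccc1)OC)[CH:1]=[CH:8]2`

As drawn, the step is a Diels-Alder reaction.

Reading the labels on the substrate: C6 and C9 are the alkene carbons, joined by the drawn double bond. C6 carries the aryl ring, which has a methoxy group on the ring carbon next to the point of attachment. C9 carries the ester group, with the carbonyl carbon bonded directly to C9. Beyond the ester oxygen comes a methylene group, then a second ring. That ring is six-membered and holds one ring oxygen, a ring carbonyl and a hydroxy group. The drawing changes nothing in it.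

In the cyclopentadiene, C2-C1 and C8-C5 are the drawn double bonds, C1-C8 is the single bond between them, and a methylene group joins C2 to C5.

C6-C2 and C9-C5 form as new bonds, and no bond is drawn as breaking. C6-C9, C2-C1 and C8-C5 each drop to a single bond. C1-C8 becomes a double bond. The product holds a six-membered ring with a methylene bridge across it.

Open points. C6 holds the aryl ring and C9 holds the ester group: does one new bond come out shorter than the other at the saddle point? Which partner gives up charge there? How large is the barrier, and where does the step finish? The energies and geometries are those of a neural network potential, OrbMol v2. The potential was trained to match ωB97M-V/def2-TZVPD. Energies and geometries both carry a correction from a small network taught on related steps at the potential's target DFT level.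

Now the transition state. C9-C5 at the transition state, 2.29 Å, is longer than C6-C2, 2.10 Å. The product side gives the scale, with a C6-C2 separation of 1.57 Å at the path's end and C9-C5 measuring 1.57 Å at the product end of the path.

How do the bond orders compare? Note for later: charges and Wiberg bond orders were taken from GFN2-xTB. The new bonds have C6-C2 with a bond order of 0.38 in the transition state and C9-C5 with a bond order of 0.27. The alkene unit has C6-C9 with a bond order of 1.40. The cyclopentadiene ring has C2-C1 with a bond order of 1.43, C1-C8 with a bond order of 1.41 and C8-C5 with a bond order of 1.48.

Which way does charge go between the partners? The cyclopentadiene has given up electron density at the transition state, and the substrate has taken up electron density at the saddle point.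

Now the energies.

For everything below, gas-phase electronic energy is meant, measured from the separated molecules.

How high is the climb? The step carries a barrier that comes to 11.7 kcal/mol. One starting conformer lies behind the barrier.

And where does it finish? The balance of the step is a reaction energy of -26.4 kcal/mol, between the separate, relaxed molecules of both sides. The carbonyl group on the alkene lies under the diene (endo), and the other approach is not told here.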